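Let us put on the board what the forecaster could see, and what not. It had the two drawn structures, the list of bonds that change, the level and the medium. It had no number from the calculation. The reactant is `C[C:9]1=[N:2]C[CH2:3][CH:6]=[N:7]1`, a six-membered ring with a methyl group on C9. The product is `C[C:9]1=[N:7][CH2:6][CH:3]2C[N:2]12`, one molecule with two fused rings. Reading the drawings side by side: C3-H3 breaks and C6-H3 forms. C3-N2 closes a three-membered ring. C6-N7 drops to a single bond, C9-N2 drops to a single bond, and C9-N7 rises to a double bond. The reacting atoms form a ring of six atoms at the saddle point.

Now the reasoning from the structures alone. The forecaster mistakenly pictured a carbene-like centre at C3 once H3 is given to C6 (C3 would be left trivalent, not divalent as in a carbene), and it reasoned that the lone pair on N2 would capture that centre. The forecaster held that a shift of hydrogen between neighbouring carbons in a closed-shell molecule should be intrinsically expensive. It thought that closing the small ring in the same transition state would not make the climb much cheaper. The forecaster judged the methyl group on C9 to be remote, and it expected that group to change little. The forecaster expected the product to be the costlier side of the reaction. It inferred that the transition state should therefore look like the product. In the forecaster's view H3 would sit roughly between its two carbons, leaning toward C6. It expected the new bond from C3 to N2 to be substantially made, though still long for a finished ring bond.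

Next we take what the calculation gives, geometry first. At the saddle point we find C6-H3 at 1.19 Å and C3-N2 at 2.29 Å and C3-H3 at 1.59 Å at the transition state. A word on terms: by bond order is meant the Wiberg bond order in the IAO basis, by charge the IAO charge, at B3LYP-D3(BJ)/def2-SVP on the data set's geometries. For the two bonds to hydrogen the calculation gives a bond order of 0.64 for C6-H3 at the transition state and a bond order of 0.25 for C3-H3. For the ring closure it gives a bond order of 0.25 for C3-N2. On how far each has come: C6-H3 has made 68% of its change in bond order, and C3-H3 has made 74% of its change in bond order. For the bond to nitrogen, C3-N2 has made 25% of its change in bond order. Comparing the ring closure with each bond to hydrogen: at the transition state, C6-H3 is further along than C3-N2, and at the transition state, C3-N2 is less advanced than C3-H3. Over the set, the three forming and breaking bonds have made 56% of their change in bond order on average at the transition state. Three of the carbon-nitrogen bonds of the ring come with a bond order of 1.56 for C9-N2, a bond order of 1.34 for C9-N7 and a bond order of 1.22 for C6-N7. The charges give H3 with a charge of 0.23 e, C3 with a charge of -0.08 e and N2 with a charge of -0.37 e.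

Now we need energies, and a convention for them: what follows is electronic energy at B3LYP-D3/TZVP in the gas phase wherever nothing else is named, with each barrier counted from the reactant as the data set optimised it on its own. The energies are the RGD1 data set's own, at B3LYP-D3/TZVP; the set assigned the saddle point to this reaction with a trained classifier and reports no path followed from it at a DFT level; bond orders and charges are ours, at B3LYP-D3(BJ)/def2-SVP on the data set's geometries. For the forward step the calculation gives a barrier of 62.4 kcal/mol in electronic energy at B3LYP-D3/TZVP in the gas phase (above the reactant as the data set optimised it on its own). Between the two sides it gives a reaction energy of 19.2 kcal/mol in electronic energy at B3LYP-D3/TZVP in the gas phase (between the molecules of the two sides, each as the data set optimised it on its own). For the way back it gives a 43.2 kcal/mol reverse barrier in electronic energy at B3LYP-D3/TZVP in the gas phase (above the product as the data set optimised it on its own).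

We close the board guess by guess. On the height of the climb: the blind forecast of 75.0 kcal/mol for the barrier in electronic energy at B3LYP-D3/TZVP in the gas phase (above the reactant as the data set optimised it on its own) came out 12.6 kcal/mol too high. On the breaking bond to hydrogen: the blind forecast of 1.40 Å for C3-H3 at the transition state came out 0.19 Å too short. On the ring-closing bond: the forecast of 1.95 Å for C3-N2 came out 0.34 Å too short. On the look of the saddle point: the blind forecast that the transition state would be late does not hold: the transition state is central.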